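In the reaction `CC(C)(C)O[C:1]1=[CH:9][C@H:4]([SiH3:2])[CH:3]=[CH:6]1>>CC(C)(C)O[C:1]1=[CH:6][C@@H:3]([SiH3:2])[CH:4]=[CH:9]1`, a silyl group and a hydrogen sit on C4, and a tert-butoxy group, joined through its oxygen, sits on C1 of the same ring. The reactant `CC(C)(C)O[C:1]1=[CH:9][C@H:4]([SiH3:2])[CH:3]=[CH:6]1` has a ring of five carbon atoms, which run C1, C9, C4, C3, C6 and back to C1. C4 is its one saturated ring carbon. Its two ring neighbours are C9 and C3, each an alkene carbon with one hydrogen. C9 is doubly bonded to C1, the ring carbon that bears the ether oxygen and no hydrogen. C3 is doubly bonded to C6, which also carries one hydrogen and is joined to C1 by a single bond. The silyl group consists of Si2 and its three hydrogens, and the tert-butoxy group has three methyl groups on the carbon attached to oxygen. C1 is two ring bonds away from C4 and two ring bonds away from C3. As drawn, from left to right, this step is a [1,5]-sigmatropic shift of a silyl group around a cyclopentadiene ring. C3 and C4 are directly bonded to each other, so the silyl group moves between neighbouring ring atoms. One bond forms and one breaks: Si2-C3 forms and Si2-C4 breaks. The four other changes lie in the ring. C4-C9 rises to a double bond and C6-C1 rises to a double bond, while C3-C6 drops to a single bond and C1-C9 drops to a single bond. The hydrogens on C3 and C4 stay where they are, and the tert-butoxy group stays on C1. In the product `CC(C)(C)O[C:1]1=[CH:6][C@@H:3]([SiH3:2])[CH:4]=[CH:9]1`, C3 is the saturated ring carbon and bears both the silyl group and its hydrogen. C4 is now an alkene carbon with one hydrogen, doubly bonded to C9, and C1 is doubly bonded to C6. Read without labels, the two drawn structures have the same connectivity and opposite configuration at the ring carbon that bears silicon. Energies are electronic, at B3LYP-D3(BJ)/def2-SVP in the gas phase, counted from the minimum at the reactant end of the path; how far a bond has come means the share made of its change in Wiberg bond order between the path's two ends. The step has a barrier of 15.5 kcal/mol and a reaction energy of -1.0 kcal/mol. At the saddle point Si2-C3 measures 2.17 Å (bond order 0.43) and Si2-C4 measures 2.15 Å (bond order 0.44). 49%: so far, on the mean, the two forming and breaking bonds have come at the saddle point; over 152 steps of the class, computed alike, the median is 51%, and the middle eight tenths run from 49% to 54%: this step lies at the lower edge of that span, within a point of its end. These steps split at their median reaction energy, +1.4 kcal/mol: the half with the lower reaction energies has its saddle points at a median of 50%, the other half at 52%: in this class the bonds have come less far at the saddle points of the steps with the lower reaction energies; this step is of the half with the lower reaction energies. Three classes computed alike, in the order of their median reaction energies, each with that median and with the median of how far the bonds have come at its saddle points: 233 steps of the kind a 1,3-dipolar cycloaddition of a diazo compound to an alkyne: -44.0 kcal/mol, 27%; 94 steps of the kind a six-electron ring closure of a dienylketene to a cyclohexa-2,4-dienone: -28.2 kcal/mol, 28%; this step's own class, 152 steps: +1.4 kcal/mol, 51%. In this step's class the bonds have come within 3 points of the class's median in eight of ten or more of the steps: so much to allow for on a next step of the class; less far the lower that next step's reaction energy.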